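`FC(F)(F)c1cccc([C@H:8]([O:3][CH:5]=[CH2:2])[CH:4]=[CH2:1])c1`

C8 carries a hydrogen, the aryl ring with its meta trifluoromethyl group, O3 and the vinyl carbon C4. C4 is double-bonded to C1, and O3 also joins C5, which is double-bonded to C2. The step as drawn: `FC(F)(F)c1cccc([C@H:8]([O:3][CH:5]=[CH2:2])[CH:4]=[CH2:1])c1>>FC(F)(F)c1cccc(/[CH:8]=[CH:4]\[CH2:1][CH2:2][CH:5]=[O:3])c1`. The step drawn here, read from left to right, is a Claisen-type [3,3]-sigmatropic rearrangement of an allyl vinyl or allyl aryl ether, sulfide or amine. C2-C1 forms and O3-C8 breaks. At the transition state the reacting atoms form a ring of six atoms, in a chair.

What would the aryl group do to the climb? The forecaster reasoned that C8 would begin to conjugate with the ring as O3-C8 stretched. That conjugation should bring the barrier below that of the unsubstituted parent ether. The forecaster thought the trifluoromethyl group too remote to change much. The forecaster reasoned that the cis double bond of the product would impose a cost on the chair, and that this cost would offset part of the gain. A barrier a bit below the parent's was expected. For the overall energy, the forecaster reasoned that trading a carbon-oxygen single bond and a carbon-carbon double bond for a carbonyl and a carbon-carbon single bond should release energy. It reasoned that conjugation of the C8-C4 double bond with the aryl ring would add to that, and that the cis arrangement would give some back.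

Before any number, the convention: unless the sentence names something else, read every energy as electronic energy at ωB97M-V/def2-TZVP on geometries from B3LYP-D3(BJ)/def2-SVP in the gas phase and every barrier as measured from the reactant at its lowest located minimum. The calculation arrives at a barrier of 31.9 kcal/mol above the reactant at its lowest located minimum, in electronic energy at ωB97M-V/def2-TZVP//B3LYP-D3(BJ)/def2-SVP in the gas phase. Concerning the height of this climb, the blind forecast of 27.0 kcal/mol for the barrier in electronic energy above the reactant at its lowest located minimum at ωB97M-V/def2-TZVP//B3LYP-D3(BJ)/def2-SVP in the gas phase was 4.9 kcal/mol too low.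

Now the kind of energy. Zero-point energy is the vibrational energy a molecule keeps even at absolute zero. The barrier, counted from the reactant at its lowest located minimum, falls by 1.1 kcal/mol when electronic energy with zero-point energy takes the place of electronic energy at B3LYP-D3(BJ)/def2-SVP in the gas phase. For enthalpy, the barrier, counted from the reactant at its lowest located minimum, falls by 1.6 kcal/mol when enthalpy takes the place of electronic energy at B3LYP-D3(BJ)/def2-SVP in the gas phase. For free energy, the barrier, counted from the reactant at its lowest located minimum, moves by 0.6 kcal/mol when free energy (harmonic, 1 atm) takes the place of electronic energy at B3LYP-D3(BJ)/def2-SVP in the gas phase: the two values count as about the same. Low modes and the standard state come in with a barrier of 31.2 kcal/mol above the reactant at its lowest located minimum, in free energy (low modes after Grimme, 1 M) at ωB97M-V/def2-TZVP//B3LYP-D3(BJ)/def2-SVP in the gas phase.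

Now the level, on the same geometries. The barrier in electronic energy above the reactant at its lowest located minimum in the gas phase, always with the saddle point and the minima on both sides as optimised at B3LYP-D3(BJ)/def2-SVP, comes to 25.5 kcal/mol at B3LYP-D3(BJ)/def2-SVP, 25.9 kcal/mol at B3LYP/6-31G(d), 23.3 kcal/mol at B3LYP-D3(BJ)/6-31G(d), 31.7 kcal/mol at ωB97X-D/def2-TZVP and 31.9 kcal/mol at ωB97M-V/def2-TZVP.

Solvent comes last. Going from the gas phase to a conductor-like polarizable continuum model of acetonitrile at B3LYP-D3(BJ)/def2-SVP, in electronic energy, moves the barrier, counted from the reactant at its lowest located minimum, by 0.4 kcal/mol: the two values count as about the same. Next, going from the gas phase to a conductor-like polarizable continuum model of toluene at B3LYP-D3(BJ)/def2-SVP, in electronic energy, moves the barrier, counted from the reactant at its lowest located minimum, by 0.2 kcal/mol: the two values count as about the same.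

Where does the step lead? The path ends at a reaction energy of -20.7 kcal/mol between the minima at the two ends of the path, in electronic energy at ωB97M-V/def2-TZVP//B3LYP-D3(BJ)/def2-SVP in the gas phase. The step also has a reaction energy of -18.0 kcal/mol between the reactant and the product, each at its lowest located minimum, in electronic energy at ωB97M-V/def2-TZVP//B3LYP-D3(BJ)/def2-SVP in the gas phase. The blind forecast of -21.0 kcal/mol for the reaction energy in electronic energy between the reactant and the product, each at its lowest located minimum at ωB97M-V/def2-TZVP//B3LYP-D3(BJ)/def2-SVP in the gas phase was 3.0 kcal/mol too low.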